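`[Cl:7][C:8][Cl:3].FC(F)(F)C[C:1]#[CH:6]`

On seeing the structures, the forecaster reasoned that the carbene carbon C8 would add across the triple bond and bond to C1 and C6 at once. As drawn, from left to right, this step is an addition of a singlet carbene to an alkyne (a cyclopropene forms). Partner A is `[Cl:7][C:8][Cl:3]`, which bears Cl3, Cl7 and C8, and partner B is `[CH:6]#[C:1]CC(F)(F)F`, which bears C1 and C6. The trifluoroethyl group stands on C1, and C6 carries the terminal hydrogen. C8 carries both chlorines, Cl3 and Cl7, on both sides of the arrow. Two bonds must form, C8-C6 and C8-C1, and the drawn product keeps a double bond between C1 and C6.

Before any number, what can be said about the height of the climb? The forecaster reasoned that the carbene would act as the electrophile and would take electron density from the alkyne into its empty p orbital. It reasoned that an alkyne should give up electrons less readily than an alkene and that this should raise the barrier. The forecaster expected the trifluoromethyl group to pull electron density from the triple bond through the methylene, which should reduce the alkyne's donor ability and raise the barrier again. It concluded that these effects would leave a barrier clearly above the separated molecules.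

And the shape of the saddle point? The forecaster reasoned that the two new bonds would form unevenly. It expected C8 to bond more strongly to the terminal carbon C6 while positive character would develop on C1. The forecaster thought that the trifluoroethyl group should disfavour close approach to C1. So C8-C6 should be the shorter of the two at the transition state, and C8-C1 should be the longer. Since the step should release a great deal of energy, the forecaster expected the transition state to lie early on the path.

The height has to be settled now, and that takes a convention. The level is ωB97M-V/def2-TZVP//B3LYP-D3(BJ)/def2-SVP in the gas phase and the energies are given in electronic energy with zero-point energy, unless something else is named; a barrier is counted from the separated molecules. The calculation arrives at a barrier in electronic energy with zero-point energy above the separated molecules at ωB97M-V/def2-TZVP//B3LYP-D3(BJ)/def2-SVP in the gas phase that comes to 5.1 kcal/mol. The blind forecast of 9.0 kcal/mol for the barrier in electronic energy with zero-point energy above the separated molecules at ωB97M-V/def2-TZVP//B3LYP-D3(BJ)/def2-SVP in the gas phase was 3.9 kcal/mol too high.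

What does the path end on? The whole step comes out with a reaction energy of -63.3 kcal/mol in electronic energy with zero-point energy between the separate, relaxed molecules of the two sides at ωB97M-V/def2-TZVP//B3LYP-D3(BJ)/def2-SVP in the gas phase.

A barrier also hides who pays for it. What does each partner spend on reaching the saddle point? Here, the electronic distortion energy of partner A at B3LYP-D3(BJ)/def2-SVP in the gas phase, 0.3 kcal/mol, is smaller than that of partner B, 3.4 kcal/mol. The other term to know is an electronic interaction energy of -4.4 kcal/mol between the two distorted partners at the transition state at B3LYP-D3(BJ)/def2-SVP in the gas phase.

Which orbitals can talk to each other? Partner A has the HOMO of partner A at -7.1 eV at B3LYP-D3(BJ)/def2-SVP and the LUMO of partner A at -3.4 eV at B3LYP-D3(BJ)/def2-SVP. Partner B has the HOMO of partner B at -7.9 eV at B3LYP-D3(BJ)/def2-SVP and the LUMO of partner B at 0.5 eV at B3LYP-D3(BJ)/def2-SVP. Crossing the partners, the gap from the HOMO of partner A to the LUMO of partner B at B3LYP-D3(BJ)/def2-SVP, 7.6 eV, is larger than the gap from the HOMO of partner B to the LUMO of partner A at B3LYP-D3(BJ)/def2-SVP, 4.5 eV.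

Does charge move, and what is meant by charge? By bond order is meant the Wiberg bond order in the IAO basis, by charge the IAO charge, at B3LYP-D3(BJ)/def2-SVP. Which way does it go? Partner B has given up 0.13 e of charge at the transition state, and partner A has taken up 0.13 e of charge at the transition state.

That leaves the geometry, where two distances need settling. What is the yardstick? The ring of the product comes out with C8-C6 measuring 1.46 Å at the product end of the path and C8-C1 measuring 1.46 Å.

Now the saddle point itself, one bond at a time. The optimised structure has C8-C6 measuring 2.61 Å at the transition state. The forecast of 2.25 Å for C8-C6 was 0.36 Å too short. The other forming bond comes in with C8-C1 measuring 2.11 Å. The forecast of 2.55 Å for C8-C1 was 0.44 Å too long. C8-C1 at the transition state, 2.11 Å, is shorter than C8-C6, 2.61 Å.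

How far have the bonds come? Bond orders speak to that. The forming bonds carry a bond order of 0.28 for C8-C6 at the transition state and a bond order of 0.31 for C8-C1. The bond between C6 and C1 carries a bond order of 2.56 for C6-C1. The bonds to chlorine stand at a bond order of 1.20 for Cl7-C8 and a bond order of 1.20 for C8-Cl3. C8-C6 stands at 26% of its change in bond order, and C8-C1 stands at 29% of its change in bond order. The two forming bonds have made 27% of their change in bond order on average. The blind forecast that the transition state would be early holds: the saddle point is early.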